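How high is the barrier for `[n:6]1[o:7][cH:3][n:4][c:1]1[CH3:5]>>[N:6](=[C:1]=[N:4][CH:3]=[O:7])[CH3:5]`, and how far does that number differ from one level of theory to another?

Start with the bonds. C5-N6 forms, and C5-C1 and N6-O7 break: one bond is made and two are broken in the same step. Now read the labels off the reactant. The ring has five atoms, C1, N4, C3, O7 and N6, and the methyl carbon C5 is bonded to C1. The product as drawn has no ring. Its chain runs from C5 through N6, C1, N4 and C3 to O7. So the methyl group has passed from C1 to N6, and the ring has opened at N6-O7. The drawn product also has C1 double-bonded to both N4 and N6, C3-N4 as a single bond, and O7 double-bonded to C3.

Three things are open. How much energy does the saddle point between these two structures cost? Where does the end of the path lie relative to its start? And what do the two numbers come to when the level changes and the structures stay as they are?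

The saddle point and the minima on both sides were optimised at B3LYP-D3(BJ)/def2-SVP. Every other level here is a single point on those optimised structures. What follows is electronic energy at B3LYP-D3(BJ)/def2-SVP in the gas phase wherever nothing else is named, with each barrier counted from the minimum at the reactant end of the path. On that footing the calculation finds a barrier in electronic energy above the minimum at the reactant end of the path at B3LYP-D3(BJ)/def2-SVP in the gas phase that comes to 54.5 kcal/mol. For the whole step it has a reaction energy in electronic energy between the minima at the two ends of the path at B3LYP-D3(BJ)/def2-SVP in the gas phase that comes to -7.1 kcal/mol.

Now the single points, one after another. The first of them gives the saddle point a barrier in electronic energy above the minimum at the reactant end of the path at M06-2X/def2-TZVP//B3LYP-D3(BJ)/def2-SVP in the gas phase that comes to 55.1 kcal/mol. In electronic energy in the gas phase, the change from B3LYP-D3(BJ)/def2-SVP to M06-2X/def2-TZVP//B3LYP-D3(BJ)/def2-SVP moves the barrier, counted from the minimum at the reactant end of the path, by 0.6 kcal/mol, which counts as about the same. For the whole step this single point yields a reaction energy in electronic energy between the minima at the two ends of the path at M06-2X/def2-TZVP//B3LYP-D3(BJ)/def2-SVP in the gas phase that comes to -2.5 kcal/mol.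

The second single point gives the saddle point a barrier in electronic energy above the minimum at the reactant end of the path at ωB97M-V/def2-TZVP//B3LYP-D3(BJ)/def2-SVP in the gas phase that comes to 55.5 kcal/mol. In electronic energy in the gas phase, the change from B3LYP-D3(BJ)/def2-SVP to ωB97M-V/def2-TZVP//B3LYP-D3(BJ)/def2-SVP moves the barrier, counted from the minimum at the reactant end of the path, by 0.9 kcal/mol, which counts as about the same. The whole step, finally, comes out with a reaction energy in electronic energy between the minima at the two ends of the path at ωB97M-V/def2-TZVP//B3LYP-D3(BJ)/def2-SVP in the gas phase that comes to 0.9 kcal/mol.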